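Start with what sits around the reacting atoms. In the dipole `CC(=O)[C:4]#[N+:5][N-:2]C` the carbon end C4 carries an acetyl group and the nitrogen end N2 carries a methyl group, with N5 between them. In the alkyne `Cl[C:6]#[CH:7]` C6 carries chlorine and C7 carries hydrogen. The new bonds C4-C6 and N2-C7 form in the same step, and the product `CC(=O)[c:4]1[n:5][n:2](C)[cH:7][c:6]1Cl` has a five-membered ring with the chlorine on the carbon next to the acetyl-bearing one.

The forecaster reasoned that the acetyl group pulls density out of the dipole and that the methyl group gives a little back. It thought the chloroalkyne a poorly activated partner. To the forecaster this way of pairing the ends was electronically the less natural of the two, so it expected a barrier somewhat above those of nitrile imines with activated alkynes. For the reaction energy the forecaster argued that trading pi bonds for two sigma bonds and a pyrazole ring should release a great deal of energy, and it expected the acetyl group's conjugation with the free dipole to take a little of that away.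

Before any energy, the convention: what follows is electronic energy at ωB97M-V/def2-TZVP on geometries from B3LYP-D3(BJ)/def2-SVP in the gas phase wherever nothing else is named, with each barrier counted from the separated molecules. For the climb to the saddle point the calculation finds a barrier in electronic energy above the separated molecules at ωB97M-V/def2-TZVP//B3LYP-D3(BJ)/def2-SVP in the gas phase that comes to 10.1 kcal/mol. On the height of that climb: the blind forecast of 12.0 kcal/mol for the barrier in electronic energy above the separated molecules at ωB97M-V/def2-TZVP//B3LYP-D3(BJ)/def2-SVP in the gas phase lies 1.9 kcal/mol over the calculated value and counts as a hit. The product side is reached with a reaction energy in electronic energy between the separate, relaxed molecules of the two sides at ωB97M-V/def2-TZVP//B3LYP-D3(BJ)/def2-SVP in the gas phase that comes to -118.2 kcal/mol. The blind forecast of -78.0 kcal/mol for the reaction energy in electronic energy between the separate, relaxed molecules of the two sides at ωB97M-V/def2-TZVP//B3LYP-D3(BJ)/def2-SVP in the gas phase lies 40.2 kcal/mol over the calculated value.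

That barrier is one of several ways to quote the same saddle point. Zero-point energy is the vibrational energy that a molecule keeps even in its lowest vibrational state. With it included, going from electronic energy to electronic energy with zero-point energy at B3LYP-D3(BJ)/def2-SVP in the gas phase moves the barrier, counted from the separated molecules, by 0.4 kcal/mol, which counts as about the same. For the next kind, going from electronic energy to enthalpy at B3LYP-D3(BJ)/def2-SVP in the gas phase moves the barrier, counted from the separated molecules, by 0.1 kcal/mol, which counts as about the same. Free energy is a different matter: going from electronic energy to free energy (harmonic, 1 atm) at B3LYP-D3(BJ)/def2-SVP in the gas phase raises the barrier, counted from the separated molecules, by 11.5 kcal/mol. With the other treatment of the low modes, going from electronic energy to free energy (low modes after Grimme, 1 atm) at B3LYP-D3(BJ)/def2-SVP in the gas phase raises the barrier, counted from the separated molecules, by 11.7 kcal/mol. Changing the standard state as well leads to a barrier in free energy (low modes after Grimme, 1 M) above the separated molecules at ωB97M-V/def2-TZVP//B3LYP-D3(BJ)/def2-SVP in the gas phase that comes to 19.9 kcal/mol.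

Next, the method is varied while the structures stay put: on the geometries optimised at B3LYP-D3(BJ)/def2-SVP, the saddle point's and those of the minima on both sides, the barrier in electronic energy above the separated molecules in the gas phase comes to 6.9 kcal/mol at B3LYP-D3(BJ)/def2-SVP, 5.4 kcal/mol at B3LYP-D3(BJ)/6-31G(d), 9.2 kcal/mol at B3LYP-D3(BJ)/def2-TZVP, 12.2 kcal/mol at M06-2X/def2-TZVP and 10.1 kcal/mol at ωB97M-V/def2-TZVP. Taking the geometry's own method as reference, set against B3LYP-D3(BJ)/def2-SVP, B3LYP-D3(BJ)/6-31G(d)//B3LYP-D3(BJ)/def2-SVP lowers the barrier, counted from the separated molecules, by 1.5 kcal/mol, both in electronic energy in the gas phase. With the same functional and another basis, set against B3LYP-D3(BJ)/def2-SVP, B3LYP-D3(BJ)/def2-TZVP//B3LYP-D3(BJ)/def2-SVP raises the barrier, counted from the separated molecules, by 2.3 kcal/mol, both in electronic energy in the gas phase. For the other functional, set against B3LYP-D3(BJ)/def2-SVP, M06-2X/def2-TZVP//B3LYP-D3(BJ)/def2-SVP raises the barrier, counted from the separated molecules, by 5.3 kcal/mol, both in electronic energy in the gas phase.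

That leaves the surroundings. For toluene, going from the gas phase to the SMD (solvation model based on density) continuum model of toluene at B3LYP-D3(BJ)/def2-SVP, in electronic energy, moves the barrier, counted from the separated molecules, by 0.3 kcal/mol, which counts as about the same. In the other toluene model, going from the gas phase to a conductor-like polarizable continuum model of toluene at B3LYP-D3(BJ)/def2-SVP, in electronic energy, moves the barrier, counted from the separated molecules, by 0.7 kcal/mol, which counts as about the same. For acetonitrile, going from the gas phase to the SMD (solvation model based on density) continuum model of acetonitrile at B3LYP-D3(BJ)/def2-SVP, in electronic energy, moves the barrier, counted from the separated molecules, by 0.4 kcal/mol, which counts as about the same, while going from the gas phase to a conductor-like polarizable continuum model of acetonitrile at B3LYP-D3(BJ)/def2-SVP, in electronic energy, raises the barrier, counted from the separated molecules, by 1.1 kcal/mol.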